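`[F-:2].FC(F)(F)[CH2:1][Br:5]`

Two bonds change in this step: F2-C1 forms and C1-Br5 breaks. The whole event reads `[F-:2].FC(F)(F)[CH2:1][Br:5]>>FC(F)(F)[CH2:1][F:2].[Br-:5]`. The attacking partner is the fluoride ion `[F-:2]`, a single atom with a formal negative charge. The other partner, `FC(F)(F)[CH2:1][Br:5]`, carries a methylene carbon, C1, that is bonded to the bromine Br5 on one side and to a trifluoromethyl group on the other. In the products, C1 holds the incoming fluorine F2 in `[F:2][CH2:1]C(F)(F)F`, and the negative charge leaves with the bromide ion `[Br-]`. The trifluoromethyl group is drawn unchanged on both sides of the arrow. One saddle point separates the two sides, and yet its height can be quoted in several ways. How high is the barrier? From which starting point is it counted? What does each level of theory make of the same geometries? An energy needs a convention, which is stated once: barriers are counted from the separated molecules; the geometries were optimised in that medium too; unless something else is named they are given in electronic energy, in a conductor-like polarizable continuum model of acetonitrile, at ωB97M-V/def2-TZVP//B3LYP-D3(BJ)/ma-def2-SVP (with p functions on hydrogen). Within that convention, the substitution at C1 faces a 12.6 kcal/mol barrier in electronic energy above the separated molecules at ωB97M-V/def2-TZVP//B3LYP-D3(BJ)/ma-def2-SVP (with p functions on hydrogen) in a conductor-like polarizable continuum model of acetonitrile. The starting point of the count comes next. With the other starting point the calculation gives a 20.2 kcal/mol barrier in electronic energy above the complex of the two partners at ωB97M-V/def2-TZVP//B3LYP-D3(BJ)/ma-def2-SVP (with p functions on hydrogen) in a conductor-like polarizable continuum model of acetonitrile. The distance between the two zeros is also available at the level of the geometries themselves: counted from the complex of the two partners the barrier in electronic energy at B3LYP-D3(BJ)/ma-def2-SVP (with p functions on hydrogen) in a conductor-like polarizable continuum model of acetonitrile is 4.2 kcal/mol higher than counted from the separated molecules. The depth of the complex is no sharp number here: in a double-zeta basis close partners borrow each other's basis functions, and that lowers both the complex and the transition state by a few kcal/mol against the separated molecules. The level of theory is the remaining variable; keeping the structures of the saddle point and of the minima on both sides as B3LYP-D3(BJ)/ma-def2-SVP (with p functions on hydrogen) gave them, the barrier in electronic energy above the separated molecules in a conductor-like polarizable continuum model of acetonitrile is 16.2 kcal/mol at B3LYP-D3(BJ)/ma-def2-SVP (with p functions on hydrogen), 9.7 kcal/mol at B3LYP-D3(BJ)/def2-TZVP, 15.7 kcal/mol at ωB97X-D/def2-TZVP and 12.6 kcal/mol at ωB97M-V/def2-TZVP.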